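The forecaster thought first of a simple step on seeing the two structures. As drawn, the step is `Clc1ccc([NH2:9])cc1.CC(C)=[C:5]=[O:1]>>CC(C)=[C:5]([NH2+:9]c1ccc(Cl)cc1)[O-:1]`. The step drawn here, read from left to right, is a binding step of an addition of a nitrogen nucleophile to a heterocumulene (the nitrogen binds to the middle carbon and the zwitterion forms). Partner A is `[NH2:9]c1ccc(Cl)cc1`, which bears N9, and partner B is `CC(C)=[C:5]=[O:1]`, which bears O1 and C5.

The structures themselves fix a good deal. Partner A carries N9 with its two hydrogens on a six-membered carbon ring, and a chlorine atom stands on the ring carbon opposite. In partner B, C5 is bonded to O1 and to a carbon that bears two methyl groups. In the drawn product N9-C5 is a new bond and C5-O1 drops to a single bond. N9 still carries both of its hydrogens, so it bears a formal positive charge, and O1 bears a formal negative one. The ring stays intact on both sides of the arrow, and no proton moves in the step as drawn.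

The forecaster reasoned that the lone pair of N9 would attack C5 and push electrons onto O1. It reasoned that the ring would draw that lone pair away from N9 and that the chlorine would weaken the nucleophile further. The forecaster thought the two methyl groups of partner B would leave C5 a less willing electrophile. The forecaster expected the charged product to sit near the separated molecules in energy. It concluded that a weak nucleophile and a product of that kind should give a late transition state. The forecaster expected substantial formation of N9-C5 at that point, along with considerable charge separation. The barrier was expected to exceed that of an aliphatic amine. The forecaster reasoned that it should stay within reach since the central carbon of partner B should remain electrophilic.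

What follows speaks for this one step alone, and the geometry comes first. The calculation characterises the saddle point by a single imaginary frequency of 182i cm-1. The path runs in one stage. How far apart do N9 and C5 stand at that point? The optimised structure has N9-C5 measuring 2.00 Å at the transition state. The forecast of 1.88 Å for N9-C5 is 0.12 Å shorter than the calculated value and counts as a hit. The path ends with N9-C5 measuring 1.61 Å at the product end of the path.

Lengths are one measure of the bonds, and a second one is needed beside them. Here by bond order is meant the Wiberg bond order in the IAO basis, by charge the IAO charge, at B3LYP-D3(BJ)/ma-def2-SVP (with p functions on hydrogen). In those terms the saddle point shows N9-C5 with a bond order of 0.37 at the transition state and C5-O1 with a bond order of 1.71. N9-C5 stands at 51% of its change in bond order. As to the position of the saddle point on the path, the blind forecast that the transition state would be late does not hold: this is a central transition state.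

How much charge has crossed between the two molecules by then? In the calculation, partner A has given up 0.31 e of charge at the transition state, and partner B has taken up 0.31 e of charge at the transition state. What do the separate molecules offer each other in orbital energies? Partner A brings the HOMO of partner A at -5.9 eV at B3LYP-D3(BJ)/ma-def2-SVP (with p functions on hydrogen) and the LUMO of partner A at -0.7 eV at B3LYP-D3(BJ)/ma-def2-SVP (with p functions on hydrogen). Partner B brings the HOMO of partner B at -6.1 eV at B3LYP-D3(BJ)/ma-def2-SVP (with p functions on hydrogen) and the LUMO of partner B at -1.1 eV at B3LYP-D3(BJ)/ma-def2-SVP (with p functions on hydrogen). Set against each other, the gap from the HOMO of partner B to the LUMO of partner A at B3LYP-D3(BJ)/ma-def2-SVP (with p functions on hydrogen), 5.3 eV, is larger than the gap from the HOMO of partner A to the LUMO of partner B at B3LYP-D3(BJ)/ma-def2-SVP (with p functions on hydrogen), 4.8 eV.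

Energies enter at this point, and energies are given in electronic energy at ωB97M-V/def2-TZVP//B3LYP-D3(BJ)/ma-def2-SVP (with p functions on hydrogen) in a conductor-like polarizable continuum model of tetrahydrofuran, unless something else is named, and a barrier is counted from the separated molecules; the geometries were optimised in that medium too. The step as a whole comes to a reaction energy of 3.8 kcal/mol in electronic energy between the separate, relaxed molecules of the two sides at ωB97M-V/def2-TZVP//B3LYP-D3(BJ)/ma-def2-SVP (with p functions on hydrogen) in a conductor-like polarizable continuum model of tetrahydrofuran. What does it cost to bring the two molecules into the shape of the saddle point? Partner A needs 0.7 kcal/mol of electronic energy to distort partner A into its transition-state shape at B3LYP-D3(BJ)/ma-def2-SVP (with p functions on hydrogen) in a conductor-like polarizable continuum model of tetrahydrofuran. Partner B needs 15.3 kcal/mol of electronic energy to distort partner B into its transition-state shape at B3LYP-D3(BJ)/ma-def2-SVP (with p functions on hydrogen) in a conductor-like polarizable continuum model of tetrahydrofuran. Once both are distorted, the pair shows an electronic interaction energy of -12.9 kcal/mol between the two distorted partners at the transition state at B3LYP-D3(BJ)/ma-def2-SVP (with p functions on hydrogen) in a conductor-like polarizable continuum model of tetrahydrofuran. The 0.7 kcal/mol of electronic energy to distort partner A, the 15.3 kcal/mol of electronic energy to distort partner B and the electronic interaction energy of -12.9 kcal/mol between them add up to the barrier of 3.1 kcal/mol in electronic energy above the separated molecules at B3LYP-D3(BJ)/ma-def2-SVP (with p functions on hydrogen) in a conductor-like polarizable continuum model of tetrahydrofuran. And how high is the saddle point on the scale that this discussion uses for its energies? The calculation arrives at a barrier of 5.8 kcal/mol in electronic energy above the separated molecules at ωB97M-V/def2-TZVP//B3LYP-D3(BJ)/ma-def2-SVP (with p functions on hydrogen) in a conductor-like polarizable continuum model of tetrahydrofuran. The blind forecast of 11.0 kcal/mol for the barrier in electronic energy above the separated molecules at ωB97M-V/def2-TZVP//B3LYP-D3(BJ)/ma-def2-SVP (with p functions on hydrogen) in a conductor-like polarizable continuum model of tetrahydrofuran lies 5.2 kcal/mol over the calculated value.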